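On the left of `N#CC[C@@:3]1([Br:7])[N:2]=[N:8]1>>N#CC[C:3][Br:7].[N:2]#[N:8]`, a bromine atom, Br7, and a cyanomethyl group sit on the ring carbon C3, with one methylene carbon between the cyano group and the ring. The step drawn here, read from left to right, is a loss of dinitrogen from a diazirine to a carbene. The reactant holds a three-membered ring of one carbon and two nitrogen atoms, with a double bond between the nitrogens. N2 and N8 carry no substituent: each is bonded to the other and to C3 alone. The product side holds two molecules. One is dinitrogen, made of N2 and N8. The other is the carbene, an open chain that ends at C3, with Br7 on that end carbon and no hydrogen there. Two bonds break, C3-N2 and C3-N8, and with them the ring is gone. No bond forms between atoms that stand apart in the reactant. N2-N8, drawn double in the ring, rises to a triple bond in dinitrogen. C3 has four bonds as drawn in the reactant and two in the carbene, and every species on both sides is drawn uncharged. The class is one in which one molecule becomes two; everything here is at B3LYP-D3(BJ)/def2-SVP in the gas phase, the geometries and harmonic frequencies too; the two reaction energies told here are taken between the separate, relaxed molecules of the two sides, as the product side's energy less the reactant side's. This step's reaction energy is 13.7 kcal/mol in electronic energy and 9.6 kcal/mol with zero-point energy: a correction of -4.1 kcal/mol. The correction is a change in zero-point energy, the energy that every vibration keeps even at absolute zero: two molecules made from one have fewer vibrations together than the one had. Over all 8,144 computed steps in which one molecule becomes two, whatever their class, none larger than 24 non-hydrogen atoms, -3.8 kcal/mol is the median correction, and from -5.0 kcal/mol to -2.4 kcal/mol lie four in five; where no class is known, take 3.8 kcal/mol off the electronic reaction energy and keep a margin of 1.4 kcal/mol. Among 107 counted steps of this class the median correction is -4.1 kcal/mol; -4.4 kcal/mol to -3.2 kcal/mol holds four in five; this step's own correction lies inside that range. The reaction energy with zero-point energy of a further step of this class is estimated by its electronic reaction energy less 4.1 kcal/mol, the margin being 0.9 kcal/mol, that range's farthest reach from its median; both margins are on the correction between the two kinds of energy, neither on the level's own error. Worked on this step, the rule by the count of molecules gives 9.9 kcal/mol; computed: 9.6 kcal/mol; 0.3 kcal/mol apart, inside the count's margin of 1.4 kcal/mol. The class's rule on this step: 13.7 kcal/mol less 4.1 kcal/mol gives 9.6 kcal/mol, which is the computed value to the tenth; the nearer estimate is the class's.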